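How high is the barrier of the step `C[N-:8][N+:4]#[C:5]c1ccc([N+](=O)[O-])cc1.C[C:2]#[C:1]C(F)F>>C[n:8]1[n:4][c:5](-c2ccc([N+](=O)[O-])cc2)[c:2](C)[c:1]1C(F)F`, and in which kind of energy is that height quoted?

On the left, C5 carries a para-nitrophenyl ring and is joined through N4 to N8, which carries a methyl group. N8 bears the formal negative charge and N4 the formal positive one, and C5-N4 is drawn as a triple bond. In the other reactant, C2 carries a methyl group and C1 carries a difluoromethyl group, with a triple bond between them. Reading across the arrow, C5-C2 and N8-C1 are the two new bonds. The drawn product holds a five-membered ring with two adjacent nitrogen atoms. The step drawn here, read from left to right, is a 1,3-dipolar cycloaddition of a nitrile imine to an alkyne.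

From these structures one would expect a low barrier. The forecaster reasoned that the dipole is reactive and high-lying. It reasoned that the difluoromethyl group pulls density from the triple bond, and it judged the dipole's donation into the alkyne to be well matched. The forecaster expected the nitro group and the methyl group to have small effects. For the reaction energy, one would expect a strongly negative value. The forecaster reasoned that two strong new bonds would replace one alkyne pi bond and the weak end pi bonding of the dipole. It expected the closed ring to bring stabilisation of its own, with conjugation into the nitroaryl group.

Now to the numbers. Unless the sentence names something else, read every energy as electronic energy at ωB97M-V/def2-TZVP on geometries from B3LYP-D3(BJ)/def2-SVP in the gas phase and every barrier as measured from the complex of the two partners. The step needs a barrier that comes to 13.4 kcal/mol in electronic energy above the complex of the two partners at ωB97M-V/def2-TZVP//B3LYP-D3(BJ)/def2-SVP in the gas phase. On the height of this climb, the blind forecast of 11.0 kcal/mol for the barrier in electronic energy above the complex of the two partners at ωB97M-V/def2-TZVP//B3LYP-D3(BJ)/def2-SVP in the gas phase came out 2.4 kcal/mol too low.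

That figure is a bare electronic energy, and the same saddle point can be quoted in other kinds of energy. The first correction is the zero-point energy. Counting it, the calculation arrives at a barrier that comes to 13.3 kcal/mol in electronic energy with zero-point energy above the complex of the two partners at ωB97M-V/def2-TZVP//B3LYP-D3(BJ)/def2-SVP in the gas phase. Thermal terms come next, and the enthalpy yields a barrier that comes to 12.5 kcal/mol in enthalpy above the complex of the two partners at ωB97M-V/def2-TZVP//B3LYP-D3(BJ)/def2-SVP in the gas phase.

The activation quantity that comes next is the reversible work of carrying the starting minimum to the saddle point at a fixed temperature and a chosen standard state. With harmonic modes, the step shows a barrier that comes to 14.4 kcal/mol in free energy (harmonic, 1 atm) above the complex of the two partners at ωB97M-V/def2-TZVP//B3LYP-D3(BJ)/def2-SVP in the gas phase. Changing the standard state to a molar one, the calculation has a barrier that comes to 14.4 kcal/mol in free energy (harmonic, 1 M) above the complex of the two partners at ωB97M-V/def2-TZVP//B3LYP-D3(BJ)/def2-SVP in the gas phase. Treating the low modes after Grimme brings a barrier that comes to 14.0 kcal/mol in free energy (low modes after Grimme, 1 atm) above the complex of the two partners at ωB97M-V/def2-TZVP//B3LYP-D3(BJ)/def2-SVP in the gas phase. That treatment on the molar standard state brings a barrier that comes to 14.0 kcal/mol in free energy (low modes after Grimme, 1 M) above the complex of the two partners at ωB97M-V/def2-TZVP//B3LYP-D3(BJ)/def2-SVP in the gas phase.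

What remains is where the step leads. The geometry calculation reports a -99.6 kcal/mol reaction energy in electronic energy between the minima at the two ends of the path at B3LYP-D3(BJ)/def2-SVP in the gas phase. The final energies give a -105.5 kcal/mol reaction energy in electronic energy between the minima at the two ends of the path at ωB97M-V/def2-TZVP//B3LYP-D3(BJ)/def2-SVP in the gas phase. The blind forecast of -78.0 kcal/mol for the reaction energy in electronic energy between the minima at the two ends of the path at ωB97M-V/def2-TZVP//B3LYP-D3(BJ)/def2-SVP in the gas phase came out 27.5 kcal/mol too high.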